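Read this drawing with me, and begin with the groups that sit on the reacting atoms: `c1coc([CH:5]=[CH2:3])n1.O=[N+]([O-])c1ccc([C:1](=[O:4])[O:7][OH:2])cc1>>c1coc([C@@H:5]2[CH2:3][O:2]2)n1.O=[N+]([O-])c1ccc([C:1]([OH:4])=[O:7])cc1`. As drawn, from left to right, this step is an epoxidation of an alkene by a peracid (the Prilezhaev reaction). What is the alkene? It is `[CH2:3]=[CH:5]c1ncco1`, a vinyl group on an oxazole ring. C5 carries one hydrogen and the ring, and C3 is the methylene end. The ring carbon bonded to C5 stands between the ring oxygen and the ring nitrogen. And the peracid? It is `[O:4]=[C:1]([O:7][OH:2])c1ccc([N+](=O)[O-])cc1`, where C1 stands on a benzene ring that has a nitro group para to C1. C1 carries the doubly bonded O4 and the singly bonded O7, and O7 is bonded to O2, which holds H2. Now turn to the right-hand side. You find `c1coc([C@@H:5]2[CH2:3][O:2]2)n1`, an epoxide with the oxazole ring on C5, and `[O:7]=[C:1]([OH:4])c1ccc([N+](=O)[O-])cc1`, a carboxylic acid. In the epoxide, C5 is drawn as a stereocentre. Which bonds are new? C3-O2 and C5-O2 form, and O2 bridges C3 and C5. H2-O4 is a new bond as well. Which bonds are gone? O2-O7 breaks, and O2-H2 breaks. You can follow both atoms: O2 passes from O7 to the alkene carbons, and H2 passes from O2 to O4. What happens to the remaining bonds in the drawing? C3-C5 drops to a single bond, C1-O4 drops to a single bond, and O7-C1 rises to a double bond. Only the level of the energy changes: the geometries are those of B3LYP-D3(BJ)/def2-SVP; the energies are electronic, in the gas phase; each reaction energy is taken between the separate, relaxed molecules of the two sides. For this step the calculation gives a reaction energy of -43.6 kcal/mol at B3LYP-D3(BJ)/def2-SVP and of -41.1 kcal/mol at B3LYP-D3(BJ)/def2-TZVP, a shift of +2.5 kcal/mol. Within the class, over 503 counted steps, the same change of level shifts the reaction energy by +2.8 kcal/mol in the median, by +2.3 kcal/mol to +3.4 kcal/mol in eight of ten; this step is among those counted and lies inside that span. As to a further step of the class, the class's rule gives its reaction energy at B3LYP-D3(BJ)/def2-TZVP as the one at B3LYP-D3(BJ)/def2-SVP plus 2.8 kcal/mol, usually to within 0.6 kcal/mol, as far as that span reaches from the median; what the margin covers is the shift's spread among the counted steps, not the error of either level. Worked on this step, -43.6 kcal/mol plus 2.8 kcal/mol makes -40.8 kcal/mol; the calculation at B3LYP-D3(BJ)/def2-TZVP has -41.1 kcal/mol; 0.3 kcal/mol apart, inside the margin.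

How often such an estimate holds was counted on some computed cases of the class; for further cases it may hold less often.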